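Notes to self on `C/[N:2]=[C:5](/C)[C:7](C)=[C:4]=N>>[H]/N=[C:4]1\[N:2](C)[C:5](C)=[C:7]1C`. Reading the drawn reactant `C/[N:2]=[C:5](/C)[C:7](C)=[C:4]=N`: N2 carries a methyl group and is double-bonded to C5. C5 has its own methyl group and is joined to C7, which also bears a methyl group. C7 is double-bonded to C4, and C4 is double-bonded to a terminal nitrogen that holds one hydrogen. In the product `[H]/N=C1/C(C)=C(C)N1C` the chain has closed to a ring of four atoms.

Bond bookkeeping: N2-C4 forms. C5-N2 drops to a single bond, C5-C7 rises to a double bond, C7-C4 drops to a single bond. The outer nitrogen keeps its double bond to C4.

Questions to carry forward: how high is the barrier for this closure? What does that height come to in time?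

Convention for the energies: what follows is free energy (low modes after Grimme, 1 M) at ωB97M-V/def2-TZVP on geometries from B3LYP-D3(BJ)/def2-SVP in the gas phase wherever nothing else is named, with each barrier counted from the minimum at the reactant end of the path. For the ring closure the calculation finds a 36.2 kcal/mol barrier in free energy (low modes after Grimme, 1 M) above the minimum at the reactant end of the path at ωB97M-V/def2-TZVP//B3LYP-D3(BJ)/def2-SVP in the gas phase.

Reminder on the two derived quantities. The rate constant is what transition state theory gives for a free-energy barrier at one stated temperature, for the gas phase. The half-life is the time after which half of the starting molecules are left at that rate constant; one molecule reacts alone here, so no concentration enters.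

Transition state theory turns the barrier into an Eyring rate constant of 2.9 x 10^-10 s-1 at 353 K (80 °C), from the free energy (low modes after Grimme, 1 M) barrier carried to that temperature. That rate constant yields a half-life of 76.2 y at 353 K (80 °C), from the free energy (low modes after Grimme, 1 M) barrier carried to that temperature. Such a time is measured in years, longer than a working life.

Caution before leaning on either figure. None of these times is sharper than the barrier behind it, and a barrier at this level may be off by 3 to 5 kcal/mol, which at room temperature is a factor of about 160 to 4,600 in rate.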